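`CC[C:9](C)=[N+:3]=[N-:1].CCO[C:2]#[CH:8]`

Reacting atoms as drawn: C9 carries a methyl and an ethyl group, C2 carries an ethoxy group through its oxygen, C8 carries one hydrogen, and the whole step reads `CC[C:9](C)=[N+:3]=[N-:1].CCO[C:2]#[CH:8]>>CCO[C:2]1=[CH:8][N:1]=[N:3][C@:9]1(C)CC`.

As drawn, from left to right, this step is a 1,3-dipolar cycloaddition of a diazo compound to an alkyne.

On the left, `CC[C:9](C)=[N+:3]=[N-:1]` is the diazo compound: C9 is double-bonded to N3, and N3 is double-bonded to the end nitrogen N1, with a formal plus on N3 and a formal minus on N1. Its partner `CCO[C:2]#[CH:8]` is the alkyne, with C2 and C8 joined by the triple bond and C8 at the open end of the chain. On the right, `CCO[C:2]1=[CH:8][N:1]=[N:3][C@:9]1(C)CC` is one neutral molecule with a five-membered ring made of C9, C2, C8, N1 and N3. Two bonds form: C9-C2, which joins the carbon bearing methyl and ethyl to the carbon bearing ethoxy, and N1-C8, which joins the end nitrogen to the carbon bearing hydrogen. C9-N3 drops to a single bond. The C2-C8 triple bond is a double bond in the product. C9 now has four different neighbours, methyl, ethyl, N3 and C2, and the product is drawn with one configuration at that centre.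

Reaction energies are differences between the separate, relaxed molecules of the two sides; the energies are electronic, in the gas phase; the geometries come from B3LYP-D3(BJ)/def2-SVP and stay the same at both levels.

At B3LYP-D3(BJ)/def2-SVP this step's reaction energy is -67.3 kcal/mol; at B3LYP-D3(BJ)/def2-TZVP it is -62.2 kcal/mol, a shift of +5.1 kcal/mol.

Among the 479 steps counted for this class, the shift has its median at +5.4 kcal/mol; +4.5 kcal/mol to +7.5 kcal/mol holds eight of ten; this step, one of those counted, lies inside that span.

As to a further step of the class, the class's rule gives that step's reaction energy at B3LYP-D3(BJ)/def2-TZVP as the one at B3LYP-D3(BJ)/def2-SVP plus 5.4 kcal/mol, with a margin of 2.1 kcal/mol, as far as that span reaches from the median; the margin is on the shift between the two levels alone, not on how accurate either level is.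

Worked on this step, -67.3 kcal/mol plus 5.4 kcal/mol makes -61.9 kcal/mol, against -62.2 kcal/mol at B3LYP-D3(BJ)/def2-TZVP, a gap of 0.3 kcal/mol, inside the margin. B3LYP-D3(BJ)/def2-TZVP puts this step's reaction energy too high: on the same geometries ωB97M-V/def2-TZVP gives -71.0 kcal/mol.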